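Start with what you can read off the drawing: `CS[C:3](=[S:1])[O:2][C:9](C)(C)[CH2:8]C#N>>CS[C:3]([SH:1])=[O:2].C[C:9](C)=[CH:8]C#N`. C3 carries the thiocarbonyl sulfur S1, a methylthio group and O2. O2 is joined to C9, which bears two methyl groups. Next to C9 sits C8, which holds H8 and the cyano group.

What must change? H8-S1 forms. H8-C8 breaks, and C9-O2 breaks. C8-C9 rises to a double bond, O2-C3 rises to a double bond, and C3-S1 drops to a single bond. At the transition state the reacting atoms form a ring of six atoms.

As drawn, from left to right, this step is a Chugaev elimination.

What would you predict from the structures alone? The forecaster reasoned that the tertiary centre C9 should weaken C9-O2. The forecaster argued that the cyano group on C8 should make H8 more acidic. It concluded that these features should bring the barrier down. The forecaster judged the swap of a carbon-sulfur double bond for a carbon-oxygen double bond to be favourable. It expected the conjugated alkene to help as well, and it expected the step to run downhill.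

How high is the barrier? Keep one convention in mind: unless something else is named, an energy here is an electronic energy at ωB97M-V/def2-TZVP on geometries from B3LYP-D3(BJ)/def2-SVP in the gas phase and a barrier is counted from the reactant at its lowest located minimum. Begin with the bare electronic energy, where the calculation finds a barrier of 35.7 kcal/mol above the reactant at its lowest located minimum, in electronic energy at ωB97M-V/def2-TZVP//B3LYP-D3(BJ)/def2-SVP in the gas phase. The blind forecast of 25.0 kcal/mol for the barrier in electronic energy above the reactant at its lowest located minimum at ωB97M-V/def2-TZVP//B3LYP-D3(BJ)/def2-SVP in the gas phase lies 10.7 kcal/mol under the calculated value.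

Now walk through the other kinds of energy for this same saddle point. With the vibrations' zero-point energy included, you have a barrier of 31.0 kcal/mol above the reactant at its lowest located minimum, in electronic energy with zero-point energy at ωB97M-V/def2-TZVP//B3LYP-D3(BJ)/def2-SVP in the gas phase. Enthalpy gives a barrier of 31.2 kcal/mol above the reactant at its lowest located minimum, in enthalpy at ωB97M-V/def2-TZVP//B3LYP-D3(BJ)/def2-SVP in the gas phase. And free energy? The harmonic treatment gives a barrier of 30.2 kcal/mol above the reactant at its lowest located minimum, in free energy (harmonic, 1 atm) at ωB97M-V/def2-TZVP//B3LYP-D3(BJ)/def2-SVP in the gas phase.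

What about the soft vibrations? The treatment of low modes after Grimme gives each vibration an entropy between that of a harmonic oscillator and that of a free rotor, closer to the rotor the softer the vibration, while zero-point energy and enthalpy stay harmonic. With that treatment you get a barrier of 30.6 kcal/mol above the reactant at its lowest located minimum, in free energy (low modes after Grimme, 1 atm) at ωB97M-V/def2-TZVP//B3LYP-D3(BJ)/def2-SVP in the gas phase.

Now the standard state. The harmonic treatment then yields a barrier of 30.2 kcal/mol above the reactant at its lowest located minimum, in free energy (harmonic, 1 M) at ωB97M-V/def2-TZVP//B3LYP-D3(BJ)/def2-SVP in the gas phase. The treatment after Grimme yields a barrier of 30.6 kcal/mol above the reactant at its lowest located minimum, in free energy (low modes after Grimme, 1 M) at ωB97M-V/def2-TZVP//B3LYP-D3(BJ)/def2-SVP in the gas phase.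

Where does the step lead? The path has a 3.1 kcal/mol reaction energy between the minima at the two ends of the path, in electronic energy at B3LYP-D3(BJ)/def2-SVP in the gas phase. It also has a 4.9 kcal/mol reaction energy between the minima at the two ends of the path, in electronic energy at ωB97M-V/def2-TZVP//B3LYP-D3(BJ)/def2-SVP in the gas phase. The two sides have an 8.1 kcal/mol reaction energy between the separate, relaxed molecules of the two sides, in electronic energy at ωB97M-V/def2-TZVP//B3LYP-D3(BJ)/def2-SVP in the gas phase. The blind forecast of -8.0 kcal/mol for the reaction energy in electronic energy between the separate, relaxed molecules of the two sides at ωB97M-V/def2-TZVP//B3LYP-D3(BJ)/def2-SVP in the gas phase lies 16.1 kcal/mol under the calculated value.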